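`C=[C:8](O)[C:6](=[O:5])/[C:9](C)=[CH:4]\O`

Student: How high is the barrier when C8 moves from C6 to C4 in this enol ketone, and what does the transition state look like?

Tutor: Let us begin with what a forecaster had in hand, and what was hidden. Somebody was shown the two structures, the bonds that change and the method, and was asked for a barrier, two lengths and the look of the saddle point. None of the calculated numbers was shown. The reactant is `C=[C:8](O)[C:6](=[O:5])/[C:9](C)=[CH:4]\O` and the product is `C=[C:8](O)[C@@H:4](O)[C:9](C)=[C:6]=[O:5]`.

Read the drawings with me. In the reactant, C8 is bonded to the carbonyl carbon C6, C6 is bonded to C9, and C9 has a double bond to C4, which bears a hydroxyl group. In the product C8 sits on C4, so C8-C4 forms and C6-C8 breaks. C9-C4 drops to a single bond, and C6-C9 rises to a double bond. C6 then has two double bonds, one to C9 and one to O5, and C4 has four single bonds.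

Now the reasoning from the structures alone. The forecaster pictured C8, C6, C9 and C4 as a four-membered cycle at the saddle point, with C8 weakly attached at both ends. It reasoned that such an arrangement should be costly. The forecaster thought that the reactant would be stabilised by its conjugation, and that the product would give this up for a cumulated unit and a saturated carbon. It therefore expected the step to cost energy overall. The forecaster inferred that the saddle point should lie toward the product side. For the lengths it expected the old bond from C8 to be well stretched, and it expected the new one to be long still but closer to formed. For the climb it expected a high value, on the grounds of the four-centre geometry and the lost conjugation.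

Then the calculation, beginning with geometry. The path has a single stage, and the saddle point has a single imaginary frequency of 622i cm-1. Take the new bond. The optimised saddle point shows a C8-C4 distance of 1.95 Å at the transition state, and this bond ends at a C8-C4 distance of 1.51 Å at the product end of the path. The blind forecast of 2.05 Å for C8-C4 at the transition state is 0.10 Å longer than the calculated value and counts as a hit. Next, the bond that C8 gives up. It starts from a C6-C8 distance of 1.52 Å at the reactant end of the path and reaches a C6-C8 distance of 1.75 Å at the transition state. On this length, the forecast of 2.25 Å for C6-C8 is 0.50 Å longer than the calculated value.

How far have the two bonds come? One convention is needed here: the bond orders are of Wiberg's kind, in the IAO basis and the charges are IAO charges, at B3LYP-D3(BJ)/def2-SVP. By that count, C8-C4 has covered 46% of the way to its product bond order at the transition state, and C6-C8 has covered 38% of the way to its product bond order. Averaged, the two forming and breaking bonds have made 42% of their change in bond order on average. The skeleton around them has a bond order of 1.45 for C6-C9 and a bond order of 1.07 for C9-C4. As to where the saddle point lies, the blind forecast that the transition state would be late does not hold: the saddle point is central.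

That leaves the energies, and again a convention comes with them: the level is ωB97M-V/def2-TZVP//B3LYP-D3(BJ)/def2-SVP in the gas phase and the energies are given in electronic energy, unless something else is named; a barrier is counted from the minimum at the reactant end of the path. Across the step the calculation finds a reaction energy in electronic energy between the minima at the two ends of the path at ωB97M-V/def2-TZVP//B3LYP-D3(BJ)/def2-SVP in the gas phase that comes to 7.2 kcal/mol. The climb itself comes out as a 68.4 kcal/mol barrier in electronic energy above the minimum at the reactant end of the path at ωB97M-V/def2-TZVP//B3LYP-D3(BJ)/def2-SVP in the gas phase. Here is your answer on the height: the blind forecast of 40.0 kcal/mol for the barrier in electronic energy above the minimum at the reactant end of the path at ωB97M-V/def2-TZVP//B3LYP-D3(BJ)/def2-SVP in the gas phase lies 28.4 kcal/mol under the calculated value.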